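Look at `C[S@@:9]([CH2:3][CH:6]=[CH2:1])=[O:8]>>C[S:9][O:8][CH2:1][CH:6]=[CH2:3]` and ask what sits on each reacting atom. S9 carries three groups as drawn: a methyl group, the oxygen O8 by a double bond, and the methylene carbon C3. From C3 the chain runs on to C6, which bears one hydrogen, and C6 is joined by a double bond to C1, a methylene end with two hydrogens. O8 bears nothing beyond S9. The reactant is drawn with a defined configuration at S9.

The step drawn here, read from left to right, is a [2,3]-sigmatropic rearrangement of an allylic sulfoxide or selenoxide (the Mislow-Evans type).

Which bonds have to change, and between which atoms? Take the two that are made and broken outright. C1-O8 forms, a new carbon-oxygen bond between the methylene end and the oxygen. C3-S9 breaks, and the chain comes away from the sulfur at that carbon. Does the double bond of the chain stay where you see it on the left? It does not: C6-C3 rises to a double bond, and C1-C6 drops to a single bond. What happens to the oxygen's link to sulfur? S9-O8 drops to a single bond. How many atoms take part? Five: at the saddle point S9, O8, C1, C6 and C3 form a ring of five atoms. The methyl group stays on S9 throughout.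

What is new in the product? The oxygen O8 now bridges S9 and C1, the double bond stands at the C3 end of the chain, and S9 bears the methyl group and O8, with no configuration drawn.

Geometries from B3LYP-D3(BJ)/def2-SVP; on them electronic energies in the gas phase, barriers from the reactant at its lowest located minimum. +6.9 kcal/mol: by so much this step's barrier moves from B3LYP-D3(BJ)/def2-SVP, 13.5 kcal/mol, to B3LYP-D3(BJ)/def2-TZVP, 20.4 kcal/mol. The class's own record, 99 steps computed alike: a median move of +5.9 kcal/mol, eight of ten from +2.4 kcal/mol to +7.2 kcal/mol: this step lies inside that span. What to allow for on a next step of this class computed alike: 3.5 kcal/mol around the barrier at B3LYP-D3(BJ)/def2-SVP with the class's median added, as in eight of ten or more of these steps. This step's own sum, 19.4 kcal/mol, misses its barrier at B3LYP-D3(BJ)/def2-TZVP by 1.0 kcal/mol: within the allowance; without the median added the miss is 6.9 kcal/mol; this step is one of the 99 steps counted.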